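How high is the barrier of the step `O=C(C(F)(F)F)[C@H:4]1[CH:5]=[CH:1][CH2:2]1>>O=C(C(F)(F)F)/[CH:4]=[CH:5]\[CH:1]=[CH2:2]`, and how much does that figure depend on the kind of calculation?

Let us begin with the groups, reading them straight off the drawing. The reactant `O=C([C@H:4]1[CH:5]=[CH:1][CH2:2]1)C(F)(F)F` is built on a four-membered carbon ring. C4 is the ring carbon with the substituent: it bears one hydrogen and a trifluoroacetyl group, a ketone carbonyl whose carbon also carries the trifluoromethyl group. C4 is drawn as a stereocentre. Its neighbour C5 bears one hydrogen and is joined by a double bond to C1, which bears one hydrogen as well. C2 is a methylene carbon, bonded to C1 and to C4. The carbonyl group therefore stands directly on one end of the C4-C2 bond, and a bare methylene forms the other end.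

As drawn, from left to right, this step is an electrocyclic ring opening of a cyclobutene.

The bond that breaks is C4-C2, the ring bond between the substituted carbon and the methylene carbon. The other three changes are changes of order between atoms already joined. C4-C5 rises to a double bond, C1-C2 rises to a double bond, and C5-C1 drops to a single bond. The trifluoroacetyl group stays on C4, untouched in the drawing.

The product `[CH2:2]=[CH:1]/[CH:5]=[CH:4]\C(=O)C(F)(F)F` is an open-chain diene: the ketone now stands on an alkene carbon, and C2 is the methylene end of the chain. The new C4-C5 double bond is drawn cis, with the trifluoroacetyl group and C1 on the same side.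

The geometries come from B3LYP-D3(BJ)/def2-SVP; the barriers, electronic energies in the gas phase, count from the reactant at its lowest located minimum.

The barrier of this step: 30.6 kcal/mol at B3LYP-D3(BJ)/def2-SVP; 33.6 kcal/mol at ωB97M-V/def2-TZVP; the move, +3.0 kcal/mol.

In its class, 208 steps computed alike, the same change comes to +3.4 kcal/mol in the median and to between +1.7 kcal/mol and +4.7 kcal/mol in eight of ten: this step lies inside that span.

What to allow for on a next step of this class computed alike: 1.7 kcal/mol around the barrier at B3LYP-D3(BJ)/def2-SVP with the class's median added, as in eight of ten or more of these steps.

On this step itself 30.6 kcal/mol with the median added gives 34.0 kcal/mol, 0.4 kcal/mol from the 33.6 kcal/mol at ωB97M-V/def2-TZVP: within that allowance.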